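How high is the barrier of this step, and what does its transition state look like, if all we start from is the drawing?

Let us follow a forecaster who began from exactly that. The forecaster could see the structures, the bonds that change, the level, the medium and the question asked, and could see no number of the calculation. The drawing is `C/[N:2]=[N+:7](\C)[N-:6]c1cccc(Cl)c1.[CH:8]#[CH:1]>>C[N:2]1[N:7](C)[N:6](c2cccc(Cl)c2)[CH:1]=[CH:8]1`. The step drawn here, read from left to right, is a 1,3-dipolar cycloaddition of an azimine to an alkyne. Partner A is `C/[N:2]=[N+:7](\C)[N-:6]c1cccc(Cl)c1`, which bears N2, N6 and N7, and partner B is `[CH:8]#[CH:1]`, which bears C1 and C8.

Read the structures first. N2 carries a methyl group and is doubly bonded to N7, which carries the positive charge and a second methyl group. N6 carries the negative charge and a ring with a chlorine in the meta position. C1 and C8 are joined by the triple bond. N2-C8 forms and N6-C1 forms, closing a ring of five atoms, and N2-N7 drops to a single bond. The product draws a double bond between C1 and C8.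

The forecaster reasoned that any difference between the two new bonds would have to come from partner A, given the symmetry of partner B. It expected the charge on N6 to be spread into the ring and pulled on by the chlorine, which would dampen that end. The forecaster argued that N2 would offer a more localized and more directional orbital. It expected N2-C8 to be the shorter forming bond at the transition state, with N6-C1 the longer. For the barrier, the forecaster expected a cost from the bent shape that the three adjacent nitrogens would have to reach, and from the bending of partner B. It expected help from an electron-rich dipole and from a strongly exothermic change into a neutral ring. The forecaster judged the barrier above the complex from that balance, and it pictured a transition state that would be central.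

Now the calculation. The path runs in one stage. The optimised saddle point has a single imaginary frequency of 374i cm-1 and N2-C8 at 2.11 Å at the transition state. The forecast of 2.20 Å for N2-C8 came out 0.09 Å too long, which counts as a hit. The second forming bond stands at N6-C1 at 2.19 Å. The forecast of 2.32 Å for N6-C1 came out 0.13 Å too long, which counts as a hit. The ring then closes with N2-C8 at 1.40 Å at the product end of the path and N6-C1 at 1.44 Å.

How far have the bonds come at the saddle point? The charges are IAO charges and the bond orders are of Wiberg's kind, in the IAO basis, at B3LYP-D3(BJ)/def2-SVP. The forming bonds show a bond order of 0.35 for N2-C8 at the transition state and a bond order of 0.31 for N6-C1. The bonds already present carry a bond order of 1.33 for N2-N7, a bond order of 1.26 for N7-N6 and a bond order of 2.55 for C8-C1. N2-C8 has made 31% of its change in bond order, and N6-C1 has made 29% of its change in bond order. On average the two forming bonds stand at 30% of their change in bond order. On the look of the saddle point, the blind forecast that the transition state would be central does not hold: the transition state is early. As for charge, partner A has given up 0.03 e of charge at the transition state, and partner B has taken up 0.03 e of charge at the transition state.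

Energies come next. Barriers are counted from the complex of the two partners; unless something else is named they are given in electronic energy, in the gas phase, at ωB97M-V/def2-TZVP//B3LYP-D3(BJ)/def2-SVP. Reaching the saddle-point shapes costs an electronic distortion energy of partner A of 7.8 kcal/mol at B3LYP-D3(BJ)/def2-SVP in the gas phase. For the other molecule the calculation has an electronic distortion energy of partner B of 8.9 kcal/mol at B3LYP-D3(BJ)/def2-SVP in the gas phase. Against these stands an electronic interaction energy of -8.3 kcal/mol between the two distorted partners at the transition state at B3LYP-D3(BJ)/def2-SVP in the gas phase. Between the two ends of the step lies a reaction energy in electronic energy between the minima at the two ends of the path at ωB97M-V/def2-TZVP//B3LYP-D3(BJ)/def2-SVP in the gas phase that comes to -54.1 kcal/mol.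

That leaves the climb itself. With the saddle point and the minima on both sides kept as optimised at B3LYP-D3(BJ)/def2-SVP, the barrier in electronic energy above the complex of the two partners in the gas phase comes to 15.6 kcal/mol at B3LYP-D3(BJ)/def2-SVP, 18.3 kcal/mol at M06-2X/6-311+G(d,p), 19.0 kcal/mol at M06-2X/def2-TZVP, 17.8 kcal/mol at ωB97X-D/def2-SVP and 18.9 kcal/mol at ωB97M-V/def2-TZVP. The blind forecast of 18.0 kcal/mol for the barrier in electronic energy above the complex of the two partners at ωB97M-V/def2-TZVP//B3LYP-D3(BJ)/def2-SVP in the gas phase came out 0.9 kcal/mol too low, which counts as a hit.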